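The groups on the reacting atoms can be read from the reaction as drawn, `C/[N:6]=[N+:5](\C)[N-:8]C(=O)C(F)(F)F.CS[C:7]#[CH:3]>>CS[C:7]1=[CH:3][N:6](C)[N:5](C)[N:8]1C(=O)C(F)(F)F`. In the azimine, N6 carries a methyl group and is double-bonded to the central N5, which carries a second methyl group and the formal positive charge. At the other end of the nitrogen chain, N8 bears the formal negative charge and is bonded to the carbonyl carbon of a trifluoroacetyl group. The alkyne is terminal: C3 bears a hydrogen, and C7 bears the sulfur of a methylthio group. Two bonds form, N6-C3 and N8-C7, and they join the two ends of the nitrogen chain to the two alkyne carbons. The product holds a five-membered ring. As drawn, N6-N5 drops to a single bond and the triple bond C3-C7 becomes a double bond, while the formal charges on N5 and N8 are gone from the product. The drawing stops there; the course of the path has to come from the calculation.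

The step drawn here, read from left to right, is a 1,3-dipolar cycloaddition of an azimine to an alkyne.

Energies are given in electronic energy at B3LYP-D3(BJ)/def2-SVP in the gas phase, unless something else is named, and a barrier is counted from the complex of the two partners. Bond orders are Wiberg bond orders in the IAO basis and charges are IAO charges.

The atoms to watch along the path are the two pairs that must meet, N6 with C3 and N8 with C7. At 26% of the stretch of the path in which the bonds change the electronic energy at B3LYP-D3(BJ)/def2-SVP in the gas phase is 13.6 kcal/mol above the complex of the two partners, with N6-C3 at 2.12 Å (bond order 0.26), N8-C7 at 2.53 Å (0.13).

Where does the transition state lie on this stretch? The transition state lies at 36% of the stretch of the path in which the bonds change, and judged by how far the bond changes have come, the transition state is early. How high is that saddle point? In the calculation, the climb to it comes out as a barrier in electronic energy above the complex of the two partners at B3LYP-D3(BJ)/def2-SVP in the gas phase that comes to 14.8 kcal/mol. Beside it stands a barrier in electronic energy above the complex of the two partners at ωB97M-V/def2-TZVP//B3LYP-D3(BJ)/def2-SVP in the gas phase that comes to 19.8 kcal/mol.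

Do N6-C3 and N8-C7 change together, or one after the other? Along the path N6-C3 changes before N8-C7. At which points of the stretch does each of the two reach its midway mark? N6-C3 is half changed at 42% of the stretch of the path in which the bonds change, and N8-C7 is half changed at 67% of that stretch. Which of the two has come further at the transition state itself? N6-C3 is further along than N8-C7 at the transition state. The path runs in one stage.

The bonds to look at next are N8-C7 and N6-C3, now on the far side of the saddle point. At 99% of the stretch of the path in which the bonds change the electronic energy at B3LYP-D3(BJ)/def2-SVP in the gas phase is 25.5 kcal/mol below the complex of the two partners, with N6-C3 at 1.41 Å (bond order 1.11), N8-C7 at 1.59 Å (0.89).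

At 99% of that stretch the path is not yet at its end: the energy there lies 15.8 kcal/mol above the minimum at the product end of the path. The step as a whole carries a reaction energy of -41.3 kcal/mol in electronic energy between the minima at the two ends of the path at B3LYP-D3(BJ)/def2-SVP in the gas phase.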